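On the board we have `O=CC[S:9][O:2][CH2:8][C:4]#[CH:3]>>O=CC[S@@:9]([CH:3]=[C:4]=[CH2:8])=[O:2]`. Let us read it group by group. S9 carries a two-carbon chain that ends in an aldehyde group, and its other neighbour is O2. O2 is joined to the methylene carbon C8, C8 is joined to C4, and C4 is tied by a triple bond to the terminal carbon C3, which bears one hydrogen. On the right side C3, C4 and C8 are drawn as an allene, C3 sits on S9, and O2 stays on S9 as a sulfoxide oxygen. So C3-S9 forms and C8-O2 breaks. S9, O2, C8, C4 and C3 make up the ring of five atoms at the transition state. As drawn, from left to right, this step is a [2,3]-sigmatropic rearrangement of a propargylic sulfenate to an allenyl sulfoxide.

Before any numbers, we take up the reasoning of a forecaster who saw only these structures. The forecaster reasoned that the sulfenate would have no reason to ionize, so a single event should carry S9 over to C3. It reasoned that a strong sulfur-oxygen double bond would be gained at the cost of weaker bonds, so the step should be clearly downhill. It concluded that the transition state should sit early, closer to the sulfenate than to the allenyl sulfoxide. The forecaster expected C8-O2 to run ahead of C3-S9, since O2 should pull away from C8 while S9 would still stand at a long distance from C3. The forecaster thought the forming bond would be cheap because sulfur should be soft and nucleophilic. It guessed a barrier that would suit a rearrangement proceeding readily.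

Now we walk the path. The level is B3LYP-D3(BJ)/def2-SVP in the gas phase and the energies are given in electronic energy, unless something else is named; a barrier is counted from the minimum at the reactant end of the path. Charges are IAO charges and bond orders are Wiberg bond orders in the IAO basis. We put a finger on C3-S9 and C8-O2. At 26% of the stretch of the path in which the bonds change the electronic energy at B3LYP-D3(BJ)/def2-SVP in the gas phase is 17.8 kcal/mol above the minimum at the reactant end of the path, with C3-S9 at 2.52 Å (bond order 0.20), C8-O2 at 1.64 Å (0.73).

Where does the transition state lie? The transition state comes at 43% of the stretch of the path in which the bonds change. The blind forecast that the transition state would be early does not hold: judged by how far the bond changes have come at the transition state, 50% on average (under 40% early, over 60% late), the transition state is central; the per cent of the stretch says where it lies on the way, which is another measure.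

How high is that saddle? Computed, the climb comes to a 23.6 kcal/mol barrier in electronic energy above the minimum at the reactant end of the path at ωB97M-V/def2-TZVP//B3LYP-D3(BJ)/def2-SVP in the gas phase. Beside it stands a 22.1 kcal/mol barrier in electronic energy above the minimum at the reactant end of the path at B3LYP-D3(BJ)/def2-SVP in the gas phase. The blind forecast of 18.0 kcal/mol for the barrier in electronic energy above the minimum at the reactant end of the path at B3LYP-D3(BJ)/def2-SVP in the gas phase lies 4.1 kcal/mol under the calculated value.

Do the bonds change together or one after the other? The blind forecast that the path would run in one stage holds: along the path the bonds change in one stage. Bond by bond, C8-O2 is half changed at 40% of the stretch of the path in which the bonds change, and C3-S9 is half changed at 46% of that stretch. On the sequence, the blind forecast that C8-O2 would change before C3-S9 along the path has the numbers leaning in its favour: they put C8-O2 ahead, though not by enough on every measure for a firm call.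

Then we return to C3-S9 and C8-O2. At 74% of the stretch of the path in which the bonds change the electronic energy at B3LYP-D3(BJ)/def2-SVP in the gas phase is 15.2 kcal/mol above the minimum at the reactant end of the path, with C3-S9 at 1.99 Å (bond order 0.68), C8-O2 at 2.40 Å (0.12). At 74% of that stretch the path is not yet at its end: the energy there lies 11.2 kcal/mol above the minimum at the product end of the path. The calculation gives a reaction energy of 4.0 kcal/mol in electronic energy between the minima at the two ends of the path at B3LYP-D3(BJ)/def2-SVP in the gas phase. Oxidised sulfur needs a larger basis than def2-SVP. This step's reaction energy is better taken from ωB97M-V/def2-TZVP, which on the same geometries gives -4.4 kcal/mol. In electronic energy the step is therefore downhill, not uphill.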